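Take nothing on trust and start with what is drawn: `CC[C:7](=[O:8])/[C:5](Cl)=[C:6](/C)[O:2][C:9](C)=O>>CC/[C:7]([O:8][C:9](C)=O)=[C:5](\Cl)[C:6](C)=[O:2]`. On the left, C9 carries a methyl group and a doubly bonded oxygen, and it is tied to O2. O2 sits on C6, which also bears a methyl group. C6 is double-bonded to C5, and C5 bears the chlorine. Beside C5 stands C7, with an ethyl group and the carbonyl oxygen O8. On the right of the arrow, the same acetyl group sits on O8, and C6 is a carbonyl carbon with O2 as its oxygen. Read off the two sides, O8-C9 forms and O2-C9 breaks. C7-C5 rises to a double bond and C6-O2 rises to a double bond, while O8-C7 drops to a single bond and C5-C6 drops to a single bond.

The step drawn here, read from left to right, is a 1,5-shift of an acyl group between the two oxygens of an enol ester of a 1,3-dicarbonyl compound.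

From the structures one would expect O8 to attack C9 while O2 remains attached. The forecaster reasoned that O8 would add to C9 as a nucleophile, so that O8-C9 should change ahead of O2-C9. The forecaster expected the two ends to lie close in energy, and it concluded that the transition state should be central. The path should run in one continuous stage with no hidden intermediate. The forecaster reasoned that the barrier should be raised because C9 would have to turn tetrahedral, and it assumed that the conjugated backbone would moderate the cost.

Now to the path, taken on its own evidence. Barriers are counted from the minimum at the reactant end of the path; unless something else is named they are given in electronic energy, in the gas phase, at B3LYP-D3(BJ)/def2-SVP. By bond order is meant the Wiberg bond order in the IAO basis, by charge the IAO charge.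

How far is O8 from C9, and how firmly is O2 bound to C9? 27% into the stretch of the path in which the bonds change, the electronic energy at B3LYP-D3(BJ)/def2-SVP in the gas phase stands at 5.8 kcal/mol above the minimum at the reactant end of the path; O8-C9 is 2.09 Å long (bond order 0.15), O2-C9 is 1.47 Å long (0.81).

Where does the transition state lie? The transition state lies at 51% of the stretch of the path in which the bonds change. The blind forecast that the transition state would be central holds: judged by how far the bond changes have come, the transition state is central.

What does reaching it cost? The climb comes out as an 11.7 kcal/mol barrier in electronic energy above the minimum at the reactant end of the path at B3LYP-D3(BJ)/def2-SVP in the gas phase. Beside it stands a 13.5 kcal/mol barrier in electronic energy above the minimum at the reactant end of the path at ωB97M-V/def2-TZVP//B3LYP-D3(BJ)/def2-SVP in the gas phase. On the height, the blind forecast of 28.0 kcal/mol for the barrier in electronic energy above the minimum at the reactant end of the path at B3LYP-D3(BJ)/def2-SVP in the gas phase lies 16.3 kcal/mol over the calculated value.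

Do O8-C9 and O2-C9 change together, or one after the other? O8-C9 is half changed at 53% of the stretch of the path in which the bonds change. O2-C9 is half changed at 50% of that stretch. The blind forecast that O8-C9 would change before O2-C9 along the path stays open: the calculation does not settle it. As for the shape of the path, the forecast that the path would run in one stage holds: the path runs in one stage.

Past the saddle point, how do O8-C9 and O2-C9 stand? 76% into the stretch of the path in which the bonds change, the electronic energy at B3LYP-D3(BJ)/def2-SVP in the gas phase stands at 5.1 kcal/mol above the minimum at the reactant end of the path; O8-C9 is 1.47 Å long (bond order 0.81), O2-C9 is 2.08 Å long (0.15).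

The point at 76% of that stretch is not the path's end: its energy stands 6.2 kcal/mol above the minimum at the product end of the path. The calculation finds a reaction energy of -1.1 kcal/mol in electronic energy between the minima at the two ends of the path at B3LYP-D3(BJ)/def2-SVP in the gas phase.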